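`C[C:9]#[N+:1][O-:2].CCS(=O)(=O)[C:6]#[N:8]>>CCS(=O)(=O)[c:6]1[o:2][n:1][c:9](C)[n:8]1`

`[CH:9]#[N+:1][O-:2].CCS(=O)(=O)[C:6]#[N:8]>>CCS(=O)(=O)[c:6]1[o:2][n:1][cH:9][n:8]1`

Read from left to right, both reactions drawn here are of one class: each is a 1,3-dipolar cycloaddition of a nitrile oxide to a cyano group.

The single change between the two structures stands on C9: the methyl member carries a methyl group there, and the hydrogen member a hydrogen atom. C9 is the carbon end of the nitrile oxide, a chain of three atoms in which C9 is triply bonded to N1, and N1 has a formal positive charge and a single bond to O2, which has a formal negative charge. The partner is the same molecule in both reactions: ethanesulfonyl cyanide, in which an ethyl group and the cyano carbon C6 are both attached to a sulfonyl sulfur, and C6 is triply bonded to N8. Two bonds form in each reaction: C9-N8 and O2-C6. The drawing has no bond that breaks: C9-N1 and N8-C6, triple bonds in the reactants, stand as ring bonds in the product. The varied group therefore sits directly on an atom that gains a bond. Each product is an uncharged oxadiazole, a ring of the five atoms O2, N1, C9, N8 and C6, with the ethylsulfonyl group on C6 and the member's own group on C9.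

Every barrier below is an electronic energy in the gas phase; both levels are asked on one set of geometries, optimised at B3LYP-D3(BJ)/def2-SVP; a gap is called only where it is larger than 1.0 kcal/mol; the zero of both barriers is the separated molecules.

At M06-2X/def2-TZVP, the methyl member has a barrier of 11.1 kcal/mol and the hydrogen member one of 14.4 kcal/mol: the two lie 3.3 kcal/mol apart, and the methyl member has the lower barrier.

The methyl member's barrier stands at 8.2 kcal/mol and the hydrogen member's at 12.1 kcal/mol at ωB97M-V/def2-TZVP; between the two lies a gap of 3.9 kcal/mol, the methyl member being the lower.

The change from M06-2X/def2-TZVP to ωB97M-V/def2-TZVP moves the methyl member's barrier by -2.9 kcal/mol and the hydrogen member's by -2.3 kcal/mol; the gap between the two, counted as the hydrogen member's barrier less the methyl member's, changes from +3.3 kcal/mol to +3.9 kcal/mol, by 0.6 kcal/mol.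

Across 60 counted pairs of 45 reactions in this class, the sizes of the moves have these medians: 2.9 kcal/mol for a barrier, 0.3 kcal/mol for a gap; for eight of ten gaps the move is 0.8 kcal/mol or less; among the 42 pairs with a called gap at M06-2X/def2-TZVP the order is the same at ωB97M-V/def2-TZVP for 39, the other way round for none and too close to call for 3; this pair is among those counted.

Where a further pair of the class comes in, take the gap at M06-2X/def2-TZVP as the estimate of the gap at ωB97M-V/def2-TZVP, usually to within 0.8 kcal/mol; against a gap's 0.3 kcal/mol, a barrier's own median move is 2.9 kcal/mol: twice as much or more; these numbers are on the change of level alone, not on how true either level is.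

For this pair the gap's move is 0.6 kcal/mol: within the 0.8 kcal/mol of eight in ten; the methyl member has the lower barrier at M06-2X/def2-TZVP and at ωB97M-V/def2-TZVP alike: the order holds.

How often such an estimate holds was counted on some computed cases of the class; for further cases it may hold less often.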